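I start with what is drawn. The first molecule is `[H]/N=[CH:8]/[O:5]C`. C8 carries a hydrogen, a double bond to an imine nitrogen, and the oxygen O5. O5 carries a methyl group on its other side. The second molecule is `C=[C:9]=[O:4]`. C9 sits in the middle of a cumulated chain, with a methylene end on one side and O4 on the other. The product is `[H]/N=[CH:8]/[O:4][C:9](=C)[O:5]C`.

I list the changes. C9-O5 forms. C8-O4 forms. C8-O5 breaks. C9-O4 is drawn double at the start and drops to a single bond. The methoxy group moves from C8 to C9, and O4 takes its place on C8. The four reacting atoms, C8, O5, C9 and O4, make up a ring of four atoms at the transition state.

What would one expect from the structures alone? The forecaster reasoned that C9 is the electrophilic site and that a lone pair of O5 would attack it. It reasoned that O4 would then take on negative charge and that O5 would turn into a positively charged oxygen. The forecaster thought that such an oxygen should let go of C8, with the nitrogen expected to stabilise the cationic carbon. O4 was expected to close onto C8 afterwards. The forecaster concluded that C9-O5 would change before C8-O5 and that the path would run in two stages. It expected a moderate barrier, since the oxygen should give up its conjugation with the imine. The forecaster judged that the transition state would be central.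

Now I walk the path. I fix my conventions before anything else: unless something else is named, an energy here is an electronic energy at B3LYP-D3(BJ)/def2-SVP in the gas phase, and a barrier is counted from the complex of the two partners. Also, the bond orders are of Wiberg's kind, in the IAO basis.

I go straight to the top of the climb and look at all three forming or breaking bonds of the ring there: at 49% of the stretch of the path in which the bonds change the electronic energy at B3LYP-D3(BJ)/def2-SVP in the gas phase is 50.5 kcal/mol above the complex of the two partners, with C9-O5 at 1.48 Å (bond order 0.79), C8-O4 at 1.87 Å (0.38), C8-O5 at 1.70 Å (0.54). As for the location of the saddle point, the transition state comes at 49% of the stretch of the path in which the bonds change. The blind forecast that the transition state would be central holds: judged by how far the bond changes have come, the transition state is central.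

How high is that top? The calculation finds a barrier in electronic energy above the complex of the two partners at B3LYP-D3(BJ)/def2-SVP in the gas phase that comes to 50.5 kcal/mol. A single-point energy on the same geometry yields a barrier in electronic energy above the complex of the two partners at ωB97M-V/def2-TZVP//B3LYP-D3(BJ)/def2-SVP in the gas phase that comes to 51.4 kcal/mol. Concerning the height: the blind forecast of 27.0 kcal/mol for the barrier in electronic energy above the complex of the two partners at B3LYP-D3(BJ)/def2-SVP in the gas phase was 23.5 kcal/mol too low.

Next I want the product side. I look at what is left between C8 and O5, and at the contact of O4 with C8: at 75% of the stretch of the path in which the bonds change the electronic energy at B3LYP-D3(BJ)/def2-SVP in the gas phase is 27.1 kcal/mol above the complex of the two partners, with C9-O5 at 1.37 Å (bond order 0.97), C8-O4 at 1.53 Å (0.82), C8-O5 at 2.01 Å (0.13).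

What about the sequence of the bonds? I take each bond by its own midpoint. C9-O5 reaches half of its change at 32% of the stretch of the path in which the bonds change. C8-O5 reaches half of its change at 48% of that stretch. C8-O4 reaches half of its change at 56% of that stretch. On the sequence, the blind forecast that C9-O5 would change before C8-O5 along the path has the numbers leaning in its favour: they put C9-O5 ahead, though not by enough on every measure for a firm call. One comparison at the saddle point is settled: C9-O5 is further along than C8-O4 at the transition state.

The remaining question is the number of stages along the path. The blind forecast that the path would run in two stages does not hold: the path has a single stage.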